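Look at what surrounds the reacting atoms in `c1([C@@H]2NN=C(c3cc(OC)c(c(OC)c3)OC)C2)ccc(OC)c([c:7]1)OC[CH:2]=[CH2:5]>>O1C[CH:2][CH2:5][c:7]2c(ccc(OC)c21)[C@@H]1NN=C(C1)c1cc(OC)c(OC)c(OC)c1`. C7 is the aryl carbon that carries the radical. The ring carbon on one side of it bears a five-membered ring with two adjacent nitrogens. The ring carbon on its other side bears the oxygen of the allyl group. The next ring carbon along carries a methoxy group. From the oxygen, the chain runs through a methylene to C2, which holds one hydrogen and is double-bonded to C5, a terminal methylene. A second benzene ring, with three methoxy groups, hangs from the five-membered ring.

The step is an attack of an aryl radical on an allyl group that closes a six-membered ring.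

C5-C7 forms, and C5-C2 drops to a single bond. The new ring in the product holds C7, C5, C2, the methylene, the oxygen and the aryl carbon bearing that oxygen, and the unpaired electron sits on C2.

How close do C5 and C7 have to come at the transition state? How much has the allyl double bond stretched there? The optimised saddle point shows C5-C7 measuring 2.32 Å in the transition structure, with a C5-C2 separation of 1.35 Å in the transition structure. For comparison, the allyl double bond appears as C5-C2 at 1.32 Å at the start of the path, and the single bond in its place as C5-C2 at 1.48 Å at the end of the path. The new bond comes to C5-C7 at 1.51 Å at the path's end.

What is the barrier, and where does the step finish? For the energies, the measure is gas-phase electronic energy, from the minimum at the start of the path. The origin of energies and coordinates is OrbMol v2, which is a neural network potential. The ring closure has a barrier of 7.5 kcal/mol. For the whole step, the calculation returns a -37.5 kcal/mol reaction energy, between the path's two minima. The path started from a single initial conformer. The potential was trained to match ωB97M-V with def2-TZVPD.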